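`COC(=O)[CH:9]=[N+:1]=[N-:3].NC(=O)[CH:8]=[CH2:7]`

Bonds to be made: C9-C8 forms and N3-C7 forms. That joins the diazo ester `COC(=O)[CH:9]=[N+:1]=[N-:3]` to the acrylamide `NC(=O)[CH:8]=[CH2:7]`. C9 is the carbon that bears the ester group and is bonded to N1, and N3 is the terminal nitrogen. C8 is the alkene carbon that bears the amide group, and C7 is the methylene end. In the drawn structures C9-N1 drops to a single bond and C8-C7 drops to a single bond. The product `COC(=O)[C@H:9]1[N:1]=[N:3][CH2:7][C@H:8]1C(N)=O` is a five-membered ring with the two nitrogens next to each other, and the ester and amide groups stand on neighbouring ring carbons.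

At the saddle point the reacting atoms C9, N1, N3, C7 and C8 form a ring of five atoms. The saddle point and the minima on both sides were optimised at B3LYP-D3(BJ)/def2-SVP, and every other level below is a single point on those structures.

Questions for later. How high is the climb at the geometry's own level? What does each other level make of it? What does the dispersion term do?

Convention for these notes: what follows is electronic energy at B3LYP-D3(BJ)/def2-SVP in the gas phase wherever nothing else is named, with each barrier counted from the separated molecules. At the geometry's own level the calculation finds a barrier in electronic energy above the separated molecules at B3LYP-D3(BJ)/def2-SVP in the gas phase that comes to 10.1 kcal/mol. The step ends with a -26.4 kcal/mol reaction energy in electronic energy between the separate, relaxed molecules of the two sides at B3LYP-D3(BJ)/def2-SVP in the gas phase.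

Now the dispersion term. With it left out, the result is a barrier in electronic energy above the separated molecules at B3LYP/def2-SVP//B3LYP-D3(BJ)/def2-SVP in the gas phase that comes to 19.4 kcal/mol. Note for myself: at B3LYP-D3(BJ)/def2-SVP, in electronic energy, the D3(BJ) dispersion term lowers the barrier, counted from the separated molecules, by 9.3 kcal/mol.

Next, the other basis set under this functional, which yields a barrier in electronic energy above the separated molecules at B3LYP-D3(BJ)/def2-TZVP//B3LYP-D3(BJ)/def2-SVP in the gas phase that comes to 14.6 kcal/mol. As a shift, going from B3LYP-D3(BJ)/def2-SVP to B3LYP-D3(BJ)/def2-TZVP//B3LYP-D3(BJ)/def2-SVP, in electronic energy in the gas phase, raises the barrier, counted from the separated molecules, by 4.5 kcal/mol.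

Then the other functionals, one after another. Going from B3LYP-D3(BJ)/def2-SVP to PBE0-D3(BJ)/def2-SVP//B3LYP-D3(BJ)/def2-SVP, in electronic energy in the gas phase, moves the barrier, counted from the separated molecules, by 0.7 kcal/mol, which counts as about the same. For the next one I have a barrier in electronic energy above the separated molecules at M06-2X/def2-TZVP//B3LYP-D3(BJ)/def2-SVP in the gas phase that comes to 16.8 kcal/mol. Against the home level, going from B3LYP-D3(BJ)/def2-SVP to M06-2X/def2-TZVP//B3LYP-D3(BJ)/def2-SVP, in electronic energy in the gas phase, raises the barrier, counted from the separated molecules, by 6.7 kcal/mol. For the remaining level, going from B3LYP-D3(BJ)/def2-SVP to ωB97M-V/def2-TZVP//B3LYP-D3(BJ)/def2-SVP, in electronic energy in the gas phase, raises the barrier, counted from the separated molecules, by 5.2 kcal/mol.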